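`COC(=O)[C:6]1=[C:9](C(F)(F)F)[CH2:1][S:5](=O)(=O)[CH2:2]1>>COC(=O)[C:6]([C:9](C(F)(F)F)=[CH2:1])=[CH2:2].O=[S:5]=O`

`COC(=O)O[C:6]1=[C:9](C(F)(F)F)[CH2:1][S:5](=O)(=O)[CH2:2]1>>COC(=O)O[C:6]([C:9](C(F)(F)F)=[CH2:1])=[CH2:2].O=[S:5]=O`

Each of the two reactions drawn here, read from left to right, is a cheletropic loss of sulfur dioxide from a 3-sulfolene to a diene.

Both reactions start from one skeleton, a five-membered ring of one sulfur and four carbons. In the methoxycarbonyl member and the methoxycarbonyloxy member alike, S5 carries two oxygens and is bonded to the two ring methylene carbons, C1 and C2. C1 is also bonded to C9, C2 is also bonded to C6, and C9-C6 is the double bond of the ring. C9 carries a trifluoromethyl group in both reactants.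

In both reactions C1-S5 and C2-S5 break, and no new bond forms. C1-C9 and C6-C2 each rise to a double bond, and C9-C6 drops to a single bond.

The one group that is changed sits on C6. In the methoxycarbonyl member, C6 is bonded directly to the carbonyl carbon of the group, and that carbon also carries a methoxy oxygen. In the methoxycarbonyloxy member, an oxygen stands between C6 and the carbonyl carbon. C6 has no bond to S5, but it is bonded to C2, which loses its bond to S5, and both of its ring bonds change order as drawn. No bond within the group breaks or forms.

Each reaction gives sulfur dioxide, made up of S5 and its two oxygens, and an open-chain diene with methylene ends at C1 and C2, the trifluoromethyl group on C9 and the changed group on C6.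

Both media are asked on one set of geometries, optimised in the gas phase; the barriers are told in electronic energy, all of them at B3LYP-D3(BJ)/def2-SVP; the zero of both barriers is the reactant at its lowest located minimum; two barriers that lie 1.0 kcal/mol or less apart count as too close to call.

In the gas phase the barrier is 19.7 kcal/mol for the methoxycarbonyl member and 21.4 kcal/mol for the methoxycarbonyloxy member: the methoxycarbonyl member has the lower one, by 1.7 kcal/mol.

The methoxycarbonyl member comes to a barrier of 21.1 kcal/mol in a conductor-like polarizable continuum model of acetonitrile, the methoxycarbonyloxy member to one of 21.9 kcal/mol; the gap, 0.8 kcal/mol, is too close to call.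

Going from the gas phase to the conductor-like model of acetonitrile, the barrier of the methoxycarbonyl member moves by +1.4 kcal/mol, that of the methoxycarbonyloxy member by +0.5 kcal/mol; the gap, the methoxycarbonyloxy member's barrier less the methoxycarbonyl member's, goes from +1.7 kcal/mol to +0.8 kcal/mol: a move of 0.9 kcal/mol.

Among 397 counted pairs that 293 reactions of the class form, the median size of a barrier's move is 0.9 kcal/mol, that of a gap's move 0.7 kcal/mol; 1.5 kcal/mol or less holds for eight of ten gaps; among the 225 pairs with a called gap in the gas phase the order is the same in the conductor-like model of acetonitrile for 173, the other way round for 1 and too close to call for 51; this pair is one of those counted.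

Where a further pair of the class comes in, take the gap in the gas phase as the estimate of the gap in the conductor-like model of acetonitrile, usually to within 1.5 kcal/mol; against a gap's 0.7 kcal/mol, a barrier's own median move is 0.9 kcal/mol: more, but not twice as much; the 1.5 kcal/mol comes from the spread of the gaps' moves and holds nothing of the error of the continuum model.

With 0.9 kcal/mol, the move of this pair's gap lies within the 1.5 kcal/mol that eight of ten keep; the methoxycarbonyl member has the lower barrier in the gas phase; in the conductor-like model of acetonitrile the two are too close to call.

How often such an estimate holds was counted on some computed cases of the class; for further cases it may hold less often.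

On the same geometries the more reliable ωB97M-V/def2-TZVP gives gas-phase barriers of 33.2 kcal/mol for the methoxycarbonyl member and 36.3 kcal/mol for the methoxycarbonyloxy member. In acetonitrile, by the same solvent shifts as above, they become 34.6 kcal/mol for the methoxycarbonyl member and 36.8 kcal/mol for the methoxycarbonyloxy member, so there the methoxycarbonyl member has the lower barrier.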